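The bonds to be made and broken can be read from the labels of `CC[S@@:5](=O)[O:3][CH2:8][C:2]#[C:1]c1cccc(F)c1>>CC[S:5](=O)(=[O:3])[C:1](c1cccc(F)c1)=[C:2]=[CH2:8]`: C1-S5 forms and C8-O3 breaks. The step drawn here, read from left to right, is a [2,3] rearrangement of a propargyl sulfinate to an allenyl sulfone.

Read along the chain, the reactant has S5 bound to O3, O3 bound to C8, C8 bound to C2, and C2 joined to C1 by a triple bond. C1 carries the fluorophenyl ring. The sulfur also bears an ethyl group and a second oxygen, and both stay on it. At the transition state the reacting atoms form a ring of five atoms: S5, O3, C8, C2 and C1. In the product, C2-C8 rises to a double bond, O3-S5 rises to a double bond, and C1-C2 goes from triple to double, so C2 stands between two double bonds.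

How high is the saddle point on the way there, in which kind of energy, and counted from where?

Here the level is ωB97M-V/def2-TZVP//B3LYP-D3(BJ)/def2-SVP in the gas phase, energies are told in electronic energy and a barrier is measured from the reactant at its lowest located minimum, save where something else is named. The calculation finds a barrier of 27.6 kcal/mol in electronic energy above the reactant at its lowest located minimum at ωB97M-V/def2-TZVP//B3LYP-D3(BJ)/def2-SVP in the gas phase for this step.

What does zero-point energy do to that number? With this correction, the step carries a barrier of 26.8 kcal/mol in electronic energy with zero-point energy above the reactant at its lowest located minimum at ωB97M-V/def2-TZVP//B3LYP-D3(BJ)/def2-SVP in the gas phase. Going from electronic energy to electronic energy with zero-point energy at B3LYP-D3(BJ)/def2-SVP in the gas phase moves the barrier, counted from the reactant at its lowest located minimum, by 0.8 kcal/mol: the two values count as about the same.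

What of the enthalpy? The enthalpy of activation is the difference in heat content at constant pressure between the saddle point and the reactant, with the thermal energy of molecular motion counted in. For this step the computed value is a barrier of 26.2 kcal/mol in enthalpy above the reactant at its lowest located minimum at ωB97M-V/def2-TZVP//B3LYP-D3(BJ)/def2-SVP in the gas phase. Going from electronic energy to enthalpy at B3LYP-D3(BJ)/def2-SVP in the gas phase lowers the barrier, counted from the reactant at its lowest located minimum, by 1.4 kcal/mol.

And the free energy? The harmonic treatment brings the step to a barrier of 28.6 kcal/mol in free energy (harmonic, 1 atm) above the reactant at its lowest located minimum at ωB97M-V/def2-TZVP//B3LYP-D3(BJ)/def2-SVP in the gas phase. The treatment of the low modes is the next thing to vary, and the step then shows a barrier of 27.8 kcal/mol in free energy (low modes after Grimme, 1 atm) above the reactant at its lowest located minimum at ωB97M-V/def2-TZVP//B3LYP-D3(BJ)/def2-SVP in the gas phase.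

Does the standard state change these values? Harmonic free energy on the other standard state comes to a barrier of 28.6 kcal/mol in free energy (harmonic, 1 M) above the reactant at its lowest located minimum at ωB97M-V/def2-TZVP//B3LYP-D3(BJ)/def2-SVP in the gas phase. With the low modes treated as in the previous paragraph, the calculation arrives at a barrier of 27.8 kcal/mol in free energy (low modes after Grimme, 1 M) above the reactant at its lowest located minimum at ωB97M-V/def2-TZVP//B3LYP-D3(BJ)/def2-SVP in the gas phase. Going from electronic energy to free energy (low modes after Grimme, 1 M) at B3LYP-D3(BJ)/def2-SVP in the gas phase moves the barrier, counted from the reactant at its lowest located minimum, by 0.2 kcal/mol: the two values count as about the same.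

From which point does the count start? The minimum at the reactant end of the path is a starting point of its own, and counted from it the step has a barrier of 26.8 kcal/mol in electronic energy above the minimum at the reactant end of the path at ωB97M-V/def2-TZVP//B3LYP-D3(BJ)/def2-SVP in the gas phase.

Where does the step lead?

The path shows a reaction energy that comes to 0.4 kcal/mol in electronic energy between the minima at the two ends of the path at B3LYP-D3(BJ)/def2-SVP in the gas phase.

The step has a reaction energy that comes to -11.1 kcal/mol in electronic energy between the minima at the two ends of the path at ωB97M-V/def2-TZVP//B3LYP-D3(BJ)/def2-SVP in the gas phase.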